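On seeing `N[N:9]1[NH:4][CH:7]2[O:3][CH:1]21`, the forecaster thought at once of two small rings that share an edge. A four-membered ring runs through N9, N4, C7 and C1. A three-membered ring runs through C7, O3 and C1. The product `[NH2+]=[N:9][NH:4]/[CH:7]=[CH:1]/[O-:3]` is an open chain with a formal negative charge on O3 and a formal positive charge on the terminal nitrogen. Two bonds break on the way there, N9-C1 and C7-O3.

How hard should the opening be? The forecaster reasoned that opening two small rings at once would supply the driving force. It reasoned further that lone pairs next to both breaking bonds should weaken them. The climb was therefore expected to lie below that of a ring opening that has no such help.

Where on the path should the saddle point sit? The forecaster argued that the two bonds would need to stretch only part of the way. Past that point the push from the nitrogen lone pairs was expected to carry the system to the open chain. The forecaster concluded that the transition state would be early.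

How long should the two breaking bonds be there? The forecaster expected C7-O3 to be the more stretched of the two, because O3 was thought to carry a growing negative charge with ease. N9-C1 was expected to stay a little behind it.

Now to the geometry that the calculation delivers, starting with the bond in the four-membered ring. The optimised starting structure has an N9-C1 distance of 1.47 Å at the reactant end of the path, and the saddle point has an N9-C1 distance of 1.67 Å at the transition state. The forecast of 1.85 Å for N9-C1 is 0.18 Å longer than the calculated value.

The bond in the three-membered ring comes next. The path sets out from a C7-O3 distance of 1.44 Å at the reactant end of the path and arrives at a C7-O3 distance of 2.12 Å at the transition state. For this bond, the forecast of 1.95 Å for C7-O3 is 0.17 Å shorter than the calculated value.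

What moves at the saddle point? The reacting atoms form a ring of five atoms there, and the structure has a single imaginary frequency of 214i cm-1. Within that motion, of the stretching of the two breaking bonds in the imaginary mode, C7-O3 makes up 62%.

How much bonding is left in each of the two? A word on terms is needed here: by bond order is meant the Wiberg bond order in the IAO basis, by charge the IAO charge. On that scale, the bond order of N9-C1 at the transition state, 0.69, is larger than that of C7-O3, 0.33. Counted as progress, N9-C1 has covered 29% of the way to its product bond order at the transition state, while C7-O3 has covered 70% of the way to its product bond order. As for the course of the whole path, the path has a single stage, and along the path N9-C1 lags behind C7-O3.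

What do the neighbouring bonds do meanwhile? The computed structure shows N4-C7 with a bond order of 1.52 at the transition state and C1-O3 with a bond order of 1.34. The oxygen atom can be followed through its charge: the calculation has O3 with a charge of -0.41 e at the reactant end of the path and O3 with a charge of -0.53 e at the transition state.

Where, then, does the saddle point lie between the two ends? The two breaking bonds have made 50% of their change in bond order on average. On its position, the blind forecast that the transition state would be early does not hold: the transition state is central.

The energies remain, and they need a convention: unless something else is named, an energy here is an electronic energy at B3LYP-D3(BJ)/def2-SVP in the gas phase, and a barrier is counted from the minimum at the reactant end of the path. The open chain lies at a reaction energy of -32.4 kcal/mol in electronic energy between the minima at the two ends of the path at B3LYP-D3(BJ)/def2-SVP in the gas phase. The climb to the saddle point comes out as a barrier of 15.8 kcal/mol in electronic energy above the minimum at the reactant end of the path at B3LYP-D3(BJ)/def2-SVP in the gas phase. Against that number, the blind forecast of 18.0 kcal/mol for the barrier in electronic energy above the minimum at the reactant end of the path at B3LYP-D3(BJ)/def2-SVP in the gas phase lies 2.2 kcal/mol over the calculated value. With the geometries unchanged, a better level, ωB97M-V/def2-TZVP, gives this step a barrier of 21.6 kcal/mol and a reaction energy of -19.7 kcal/mol.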